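Before any energy is quoted, what do the drawn structures themselves say? In `C=C[N@@+:1]1(O)[C-:3]=[N:5]1` a ring of three atoms holds N1, C3 and N5. N1 carries a positive formal charge, a vinyl group and a hydroxyl group; C3 carries a negative formal charge and is drawn with a double bond to N5. In `C=C[N:1](O)[C:3]#[N:5]` the vinyl and hydroxyl groups still sit on N1, both formal charges are gone, and C3 with N5 makes up a cyano group attached to N1. One bond is missing on the product side: N1-N5 breaks, and the ring opens. At the saddle point the reacting atoms form a ring of three atoms.

What has to be fixed before a barrier means anything? The convention: what follows is electronic energy at B3LYP-D3(BJ)/def2-SVP in the gas phase wherever nothing else is named, with each barrier counted from the minimum at the reactant end of the path. The saddle point and the minima on both sides were optimised at B3LYP-D3(BJ)/def2-SVP, and every other level named below is a single point on those geometries.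

How high is the climb to the opening of the ring at the geometry's own level? The calculation finds a barrier of 10.6 kcal/mol in electronic energy above the minimum at the reactant end of the path at B3LYP-D3(BJ)/def2-SVP in the gas phase. And where does the path end? The same optimisations yield a reaction energy in electronic energy between the minima at the two ends of the path at B3LYP-D3(BJ)/def2-SVP in the gas phase that comes to -62.3 kcal/mol.

A sceptic now asks what remains of these two numbers when the level is exchanged. Take the level whose name is closest to that of the geometry. The single points come out with a barrier of 10.7 kcal/mol in electronic energy above the minimum at the reactant end of the path at B3LYP/def2-SVP//B3LYP-D3(BJ)/def2-SVP in the gas phase. As for the shift, set against B3LYP-D3(BJ)/def2-SVP, B3LYP/def2-SVP//B3LYP-D3(BJ)/def2-SVP moves the barrier, counted from the minimum at the reactant end of the path, by 0.1 kcal/mol, which counts as about the same, both in electronic energy in the gas phase. For the whole step they return a reaction energy in electronic energy between the minima at the two ends of the path at B3LYP/def2-SVP//B3LYP-D3(BJ)/def2-SVP in the gas phase that comes to -62.8 kcal/mol.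

What of the remaining level, different in name throughout? Here the energies of the same structures lead to a barrier of 15.3 kcal/mol in electronic energy above the minimum at the reactant end of the path at M06-2X/def2-TZVP//B3LYP-D3(BJ)/def2-SVP in the gas phase. The two end minima then stand apart by a reaction energy in electronic energy between the minima at the two ends of the path at M06-2X/def2-TZVP//B3LYP-D3(BJ)/def2-SVP in the gas phase that comes to -57.6 kcal/mol. On the barrier, set against B3LYP-D3(BJ)/def2-SVP, M06-2X/def2-TZVP//B3LYP-D3(BJ)/def2-SVP raises the barrier, counted from the minimum at the reactant end of the path, by 4.7 kcal/mol, both in electronic energy in the gas phase.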